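`[cH:3]1[cH:11][cH:9][n:1][n:7][cH:10]1.CS[C:5](C)=[CH2:2]`

The bonds to be made are C9-C2 and C10-C5, and the reaction as drawn is `[cH:3]1[cH:11][cH:9][n:1][n:7][cH:10]1.CS[C:5](C)=[CH2:2]>>CS[C@@:5]1(C)[C@@H:10]2[CH:3]=[CH:11][C@@H:9]([N:1]=[N:7]2)[CH2:2]1`. The step drawn here, read from left to right, is a Diels-Alder reaction of an azine with an alkene. The azine is a six-membered ring with four carbons and two neighbouring nitrogens, running C3, C11, C9, N1, N7, C10 and back to C3. Each of its four carbons carries one hydrogen. The alkene is an open-chain molecule with a double bond between C2 and C5. C2 is a methylene end with two hydrogens. C5 carries a methyl group and a methylthio group, whose sulfur is bonded directly to C5. In the azine the two reacting atoms are C9, next to N1, and C10, next to N7. C9-C2 joins the ring to the methylene end, and C10-C5 joins it to the substituted carbon. No bond breaks. C2-C5 drops to a single bond, N1-N7 rises to a double bond, and C3-C11 rises to a double bond. The product is one bicyclic molecule with C9 and C10 as bridgeheads, each with one hydrogen, linked by three two-atom bridges: N1 and N7, C3 and C11, C2 and C5. C5 ends up with four different neighbours: the methyl group, the sulfur, C2 and C10. The comparison is of electronic energies in the gas phase; a reaction energy is the difference between the separate, relaxed molecules of the two sides; both levels are run on one set of geometries, from B3LYP-D3(BJ)/def2-SVP. This step's reaction energy is -4.2 kcal/mol at B3LYP-D3(BJ)/def2-SVP and 2.4 kcal/mol at B3LYP-D3(BJ)/def2-TZVP: the reaction energy shifts by +6.6 kcal/mol; the two levels give the reaction energy opposite signs. In this class, with 586 steps counted, the median shift is +6.0 kcal/mol and eight of ten fall between +5.1 kcal/mol and +7.5 kcal/mol; among those counted, this step lies inside that span. For a further step of this class, the estimate of the reaction energy at B3LYP-D3(BJ)/def2-TZVP is the value at B3LYP-D3(BJ)/def2-SVP plus 6.0 kcal/mol, give or take 1.5 kcal/mol, as far as that span reaches from the median; that margin is on the change of level alone. On this step: -4.2 kcal/mol plus 6.0 kcal/mol gives 1.8 kcal/mol; the value computed at B3LYP-D3(BJ)/def2-TZVP is 2.4 kcal/mol; the two values lie 0.6 kcal/mol apart, inside the margin. This step's reaction energy is better taken from ωB97M-V/def2-TZVP, which on the same geometries gives -7.9 kcal/mol. In electronic energy the step is therefore downhill, not uphill.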